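In `C[CH2:8][N:4]1[C@H](CO)[CH2:1]1` the nitrogen N4 belongs to a three-membered ring and carries an ethyl group outside it. C8 is the methylene carbon of that ethyl group: it is bonded to N4, to a methyl group and to the hydrogen H8. C1 is the unsubstituted ring carbon, bonded to N4, to the hydrogen H1 and to the stereocentre, which bears the hydroxymethyl group. C8 and C1 are thus both direct neighbours of N4, one outside the ring and one inside it. The step written as `C[CH2:8][N:4]1[C@H](CO)[CH2:1]1>>C[CH-:8][N+:4]1=[CH:1][C@H]1CO.[H][H]` removes one hydrogen from each of them. C8-H8 breaks, C1-H1 breaks, and H8-H1 forms, so that dihydrogen, `[H][H]`, leaves the molecule. What remains is `C[CH-:8][N+:4]1=[CH:1][C@H]1CO`, drawn with a negative formal charge on C8, a positive formal charge on N4 and a double bond from N4 to C1 inside the three-membered ring. At the saddle point the reacting atoms H8, C8, N4, C1 and H1 form a ring of five atoms. Two bonds to hydrogen are given up, one bond between hydrogens is made, and a neutral molecule turns into one drawn with separated charges. How high is the barrier of such a step, and how much does the number move when the method changes while the structures stay as they were optimised? An energy needs its convention: barriers are counted from the minimum at the reactant end of the path; unless something else is named they are given in electronic energy, in the gas phase, at B3LYP-D3(BJ)/def2-SVP. For the climb the calculation gives an 84.0 kcal/mol barrier in electronic energy above the minimum at the reactant end of the path at B3LYP-D3(BJ)/def2-SVP in the gas phase. For the whole step it gives a reaction energy of 74.2 kcal/mol in electronic energy between the minima at the two ends of the path at B3LYP-D3(BJ)/def2-SVP in the gas phase. The next method keeps functional and basis set and leaves out the dispersion term; here the calculation gives an 85.4 kcal/mol barrier in electronic energy above the minimum at the reactant end of the path at B3LYP/def2-SVP//B3LYP-D3(BJ)/def2-SVP in the gas phase. Against the geometry's own method, going from B3LYP-D3(BJ)/def2-SVP to B3LYP/def2-SVP//B3LYP-D3(BJ)/def2-SVP, in electronic energy in the gas phase, raises the barrier, counted from the minimum at the reactant end of the path, by 1.4 kcal/mol. The step as a whole then comes out with a reaction energy of 74.3 kcal/mol in electronic energy between the minima at the two ends of the path at B3LYP/def2-SVP//B3LYP-D3(BJ)/def2-SVP in the gas phase. The remaining method changes both the functional and the basis set, and the calculation gives a 91.8 kcal/mol barrier in electronic energy above the minimum at the reactant end of the path at M06-2X/def2-TZVP//B3LYP-D3(BJ)/def2-SVP in the gas phase. Between the two ends it gives a reaction energy of 78.4 kcal/mol in electronic energy between the minima at the two ends of the path at M06-2X/def2-TZVP//B3LYP-D3(BJ)/def2-SVP in the gas phase. As for the shift of the barrier, going from B3LYP-D3(BJ)/def2-SVP to M06-2X/def2-TZVP//B3LYP-D3(BJ)/def2-SVP, in electronic energy in the gas phase, raises the barrier, counted from the minimum at the reactant end of the path, by 7.8 kcal/mol.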